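`O[N:3]1[CH:6]=[CH:4][NH:5][NH:8]1`

Two bonds have to break, N3-C6 and N5-C4, and no bond has to be made. That is what the drawn structures say, and it is worth checking atom by atom. The starting molecule is `O[N:3]1[CH:6]=[CH:4][NH:5][NH:8]1`, a ring of five atoms as drawn. N3 carries the hydroxyl group and is bonded to C6 and to N8. C6 is joined to C4 by a double bond. C4 is bonded to N5, and N5 closes the ring through N8. Cut the two carbon-nitrogen bonds and the ring comes apart into two fragments: the carbon pair leaves as `[CH:4]#[CH:6]`, and the chain of three nitrogens, still bearing the hydroxyl group on N3, leaves as `[H]/[N:5]=[NH+:8]/[N-:3]O`. In the drawing, C6-C4 rises to a triple bond and N8-N5 rises to a double bond.

So much for the drawing. What has to be known next? How high is the energy along the way? Where on the path does the transition state lie? Do the two breaking bonds change in one go, or is there a pause between them? And how far has each come at the top?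

A number means nothing until its conventions are fixed. For the energies, what follows is electronic energy at B3LYP-D3(BJ)/def2-SVP in the gas phase wherever nothing else is named, with each barrier counted from the minimum at the reactant end of the path. For the bonds, the bond orders are of Wiberg's kind, in the IAO basis.

Begin at the reactant end and look at the two carbon-nitrogen bonds of the ring. In the calculation, at 2% of the stretch of the path in which the bonds change the electronic energy at B3LYP-D3(BJ)/def2-SVP in the gas phase is 11.5 kcal/mol above the minimum at the reactant end of the path, with N3-C6 at 1.64 Å (bond order 0.93), N5-C4 at 1.45 Å (1.07).

The next thing to look at is the same pair of bonds near the middle of the stretch, with their lengths and bond orders set beside the energy. There, at 50% of that stretch the energy is 56.6 kcal/mol, with N3-C6 at 2.13 Å (bond order 0.41), N5-C4 at 2.00 Å (0.48).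

Is this point already the top? On the computed path, the transition state lies at 55% of the stretch of the path in which the bonds change. How is that position to be judged? Judged by how far the bond changes have come, the transition state is late.

Now the question of the pause. Along the path the bonds change in one stage. What of each bond by itself? N3-C6 is half changed at 42% of the stretch of the path in which the bonds change, and N5-C4 is half changed at 45% of that stretch. And at the top itself, at the transition state, N3-C6 and N5-C4 are about equally far along. The reacting atoms there form a ring of five atoms.

What remains is the height of the climb. The path's own top corresponds to a barrier of 57.2 kcal/mol in electronic energy above the minimum at the reactant end of the path at B3LYP-D3(BJ)/def2-SVP in the gas phase. One model is one opinion, and a sceptic asks for a second one on the same geometries; the second calculation gives a barrier of 63.9 kcal/mol in electronic energy above the minimum at the reactant end of the path at ωB97M-V/def2-TZVP//B3LYP-D3(BJ)/def2-SVP in the gas phase.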